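A: The forecaster thought at once of an ethyl group hopping between two neighbouring ring atoms. Here is the reactant, `C[CH2:6][n:9]1[cH:3][n:8][cH:2][cH:7]1`, and the product, `C[CH2:6][C@@H:7]1[CH:2]=[N:8][CH:3]=[N:9]1`.

B: Read the drawings for me.

A: In the reactant C6 is bonded to N9. In the product it is bonded to C7, the ring atom next to N9. C6-N9 breaks and C6-C7 forms. C6, C7 and N9 make a ring of three atoms at the saddle point.

B: How did the forecaster picture that saddle point?

A: The forecaster pictured C6 bridging the two ring atoms and partly bound to both. It reasoned that an alkyl group has no lone pair and no pi system to help it bridge. The forecaster held that the ring gives up its aromatic character once C7 becomes tetrahedral, so it expected the product to lie above the reactant.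

B: And the position of the transition state?

A: The forecaster reasoned that a product lying that high should make the transition state late.

B: What about the two partial bonds?

A: Both were expected to be stretched. The forecaster argued that carbon-carbon bonds are intrinsically longer than carbon-nitrogen bonds, so it guessed the forming bond would be the longer of the two.

B: And the height?

A: The forecaster expected a very high barrier, above what ordinary rearrangements should cost, because the poor migrating group and the ring's penalty would add to each other.

B: Now the geometry.

A: For reference, the calculation gives C6-N9 measuring 1.45 Å in the reactant as the data set optimised it, and C6-C7 measuring 1.53 Å in the product as the data set optimised it. At the saddle point it gives 2.01 Å for C6-C7 and 1.95 Å for C6-N9 at the transition state.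

B: How far has each bond changed?

A: A definition is needed: by bond order is meant the Wiberg bond order in the IAO basis, by charge the IAO charge, at B3LYP-D3(BJ)/def2-SVP on the data set's geometries. The calculation gives a bond order of 0.40 for C6-C7 at the transition state and a bond order of 0.41 for C6-N9. On the share of change: C6-C7 has made 41% of its change in bond order, and C6-N9 has made 59% of its change in bond order.

B: And the mean?

A: On the mean of both: the two forming and breaking bonds have made 50% of their change in bond order on average. The calculation also gives a synchronicity of 0.82 at the transition state.

B: Does charge sit differently on N9?

A: The calculation gives a charge of -0.08 e on N9 in the reactant as the data set optimised it, and a charge of -0.28 e on N9 at the transition state.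

B: Then the energies. Under which convention?

A: For the energies, what follows is electronic energy at ωB97X-D3/def2-TZVP in the gas phase wherever nothing else is named, with each barrier counted from the reactant as the data set optimised it. The energies at ωB97X-D3/def2-TZVP are those of the data set of Grambow, Pattanaik and Green; the set checked that the motion of the imaginary mode fits the bonds that change and reports no path followed down from the saddle point; bond orders, charges and any energy named at B3LYP-D3(BJ)/def2-SVP are ours, on the data set's geometries.

B: How high is the climb?

A: The calculation gives a barrier of 67.3 kcal/mol in electronic energy at ωB97X-D3/def2-TZVP in the gas phase (above the reactant as the data set optimised it).

B: And the two sides against each other?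

A: The calculation gives a reaction energy of 14.6 kcal/mol in electronic energy at ωB97X-D3/def2-TZVP in the gas phase (between the two sides as the data set optimised them). For the way back it gives a 52.8 kcal/mol reverse barrier in electronic energy at ωB97X-D3/def2-TZVP in the gas phase (above the product as the data set optimised it).

B: Now the verdicts, item by item. The height?

A: On the height: the blind forecast of 65.0 kcal/mol for the barrier in electronic energy at ωB97X-D3/def2-TZVP in the gas phase (above the reactant as the data set optimised it) came out 2.3 kcal/mol too low.

B: The position?

A: On the position: the blind forecast that the transition state would be late does not hold: this is a central transition state.

B: The two lengths?

A: On the forming bond: the blind forecast of 2.05 Å for C6-C7 at the transition state came out 0.04 Å too long, which counts as a hit. On the breaking bond: the forecast of 1.95 Å for C6-N9 came out exactly right, which counts as a hit.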